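The forecaster could see two drawn molecules, the list of bonds that change, and the method that would be applied. It could see no energy, no distance and no optimised geometry. The reaction as drawn is `Br[c:3]1o[cH:4][cH:6][cH:2]1.O=C[C:8](F)=[CH2:5]>>O=C[C@:8]1(F)[C@H:4]2O[C@:3](Br)([CH:2]=[CH:6]2)[CH2:5]1`, and partner A is `Br[c:3]1[cH:2][cH:6][cH:4]o1`, which bears C2, C3, C4 and C6, and partner B is `[CH2:5]=[C:8](F)C=O`, which bears C5 and C8.

What can be read off the drawings alone? Partner A is a five-membered ring with one oxygen, and C3 carries the bromine while C4 carries a hydrogen. In partner B, C5 is a methylene end, and C8 carries both the fluorine and the aldehyde group. Two new bonds, C3-C5 and C4-C8, tie the partners into a bicyclic product with an oxygen bridge. At the saddle point the reacting atoms form a ring of six, in the endo arrangement, with the aldehyde carbonyl s-cis to the C5-C8 double bond.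

Which of the two new bonds would be the shorter one at the saddle point? The forecaster reasoned that C3-C5 joins an open methylene end to a ring carbon that it took to be enriched by the bromine, probably mistakenly, since bromine withdraws inductively from its own carbon. It expected this bond to be the shorter and more developed one. The forecaster thought that C4-C8 has to close at a doubly substituted carbon, and it expected that bond to stay the longer of the two.

How high would the climb be? The forecaster argued that the ring of partner A is a reluctant diene, so the barrier should exceed that of an open-chain diene. It expected the aldehyde group to help partner B along. It also expected that bringing two free molecules into one would add a penalty in free energy.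

Where on the path would the saddle point lie? The forecaster reasoned that the reaction should release hardly any free energy, which should push the saddle point toward the product side. It judged that both new bonds would still be stretched beyond their final lengths, so its guess was a central transition state.

Now the geometry. The optimised saddle point has C3-C5 at 1.92 Å at the transition state. The forecast of 2.15 Å for C3-C5 was 0.23 Å too long.

The other contact comes next, and the same structure shows C4-C8 at 2.42 Å. For this distance, the forecast of 2.45 Å for C4-C8 was 0.03 Å too long, which counts as a hit.

How far have the two bonds come? A word on definitions is needed: bond orders are Wiberg bond orders in the IAO basis and charges are IAO charges, at B3LYP-D3(BJ)/def2-SVP. By that count, C3-C5 has covered 57% of the way to its product bond order at the transition state, and C4-C8 has covered 28% of the way to its product bond order. The calculation also finds that the two forming bonds have made 42% of their change in bond order on average. On the position along the path: the blind forecast that the transition state would be central holds: the saddle point is central.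

What is paid for reaching this geometry? The convention comes in here: what follows is free energy (low modes after Grimme, 1 M) at ωB97X-D/def2-SVP on geometries from B3LYP-D3(BJ)/def2-SVP in the gas phase wherever nothing else is named, with each barrier counted from the separated molecules. Splitting the electronic barrier into its parts, the 20.4 kcal/mol of electronic energy to distort partner A, the 12.7 kcal/mol of electronic energy to distort partner B and the electronic interaction energy of -18.4 kcal/mol between them add up to the barrier of 14.7 kcal/mol in electronic energy above the separated molecules at B3LYP-D3(BJ)/def2-SVP in the gas phase.

How high is the barrier in free energy? In the calculation the approach of partner A and partner B meets a 31.0 kcal/mol barrier in free energy (low modes after Grimme, 1 M) above the separated molecules at ωB97X-D/def2-SVP//B3LYP-D3(BJ)/def2-SVP in the gas phase. As to the height of the climb, the blind forecast of 29.5 kcal/mol for the barrier in free energy (low modes after Grimme, 1 M) above the separated molecules at ωB97X-D/def2-SVP//B3LYP-D3(BJ)/def2-SVP in the gas phase was 1.5 kcal/mol too low, which counts as a hit.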